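I look at the structures and retell what a forecaster made of them. The forecaster thought at once of a shift of a carbon group from nitrogen to the neighbouring carbon. Let me set the scene with what is drawn. The reactant is `C/[C:7](=N/N)[N:4](N)[C-:5]=[NH2+:9]`. N4 carries an amino group, the carbon C7 and the carbon C5. C5 is drawn with a negative formal charge. N9 next to it is drawn with a positive one. C7 bears a methyl group and a double bond to nitrogen. The product is `C[C:7](=N/N)/[C:5](=[N:4]/N)[NH2:9]`, drawn with no formal charges. Two bonds must change as drawn. C5-C7 forms. C7-N4 breaks. C5, C7 and N4 then make a ring of three atoms at the saddle point.

Now the forecaster's reasoning, step by step. The forecaster pictured C5 attacking C7 while the bond from C7 to nitrogen lets go. It reasoned that C7 would slide across a three-centre arrangement. The forecaster judged the driving force to be large, since a charge-separated species would become a neutral conjugated one. The forecaster argued that the empty pi orbital at the trigonal C7 could take up electron density from C5, and it thought that this should ease the climb. Against that, the forecaster expected C7 to pyramidalize and C5 to give up its delocalization ahead of the new bond. The barrier it expected was a compromise between these two considerations.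

On geometry, the forecaster expected partial bonds on both sides of the three-membered ring. It reasoned that a product lying low should bring the saddle point on while the breaking bond was only somewhat stretched. It expected the forming bond to be still long there. The forecaster weighed the energy release against the bond reorganization needed, and it concluded that the transition state would be central.

That is the forecast. I commit to it and move on to the calculation.

I begin with geometry. At the start the calculation gives C7-N4 at 1.43 Å at the reactant end of the path. At the saddle point it gives 1.66 Å for C5-C7 and 1.60 Å for C7-N4 at the transition state. The new bond ends as C5-C7 at 1.49 Å at the product end of the path. The saddle point has a single imaginary frequency of 311i cm-1. On the motion in that mode, C5-C7 makes up 50% of the stretching of the two forming and breaking bonds in the imaginary mode. As for the shape of the path, the path runs in one stage.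

Next I ask how far the bonds have come. A word on the measures: the bond orders are of Wiberg's kind, in the IAO basis and the charges are IAO charges, at B3LYP-D3(BJ)/def2-SVP. The calculation gives C5-C7 with a bond order of 0.64 at the transition state and C7-N4 with a bond order of 0.65. The two flanking bonds come out as C5-N9 with a bond order of 1.25 and C5-N4 with a bond order of 1.33. In terms of progress, C5-C7 stands at 63% of its change in bond order, and C7-N4 stands at 35% of its change in bond order. On average, the two forming and breaking bonds have made 49% of their change in bond order on average.

What about the charge on the carbon drawn as an anion? The calculation gives -0.15 e on C5 at the reactant end of the path and then 0.00 e on C5 at the transition state.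

Now the energies. The convention comes in here: barriers are counted from the minimum at the reactant end of the path; unless something else is named they are given in electronic energy, in the gas phase, at ωB97M-V/def2-TZVP//B3LYP-D3(BJ)/def2-SVP. The calculation gives a barrier of 34.4 kcal/mol in electronic energy above the minimum at the reactant end of the path at ωB97M-V/def2-TZVP//B3LYP-D3(BJ)/def2-SVP in the gas phase. For the whole step it gives a reaction energy of -22.5 kcal/mol in electronic energy between the minima at the two ends of the path at ωB97M-V/def2-TZVP//B3LYP-D3(BJ)/def2-SVP in the gas phase.

Now the verdicts, item by item. On the forming bond: the blind forecast of 2.02 Å for C5-C7 at the transition state came out 0.36 Å too long. On the breaking bond: the forecast of 1.80 Å for C7-N4 came out 0.20 Å too long. On the place of the saddle point: the blind forecast that the transition state would be central holds: the saddle point is central. On the height of the climb: the blind forecast of 24.0 kcal/mol for the barrier in electronic energy above the minimum at the reactant end of the path at ωB97M-V/def2-TZVP//B3LYP-D3(BJ)/def2-SVP in the gas phase came out 10.4 kcal/mol too low.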